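The question is which bonds change in `CC[N+:1](=[CH2:2])[O-:7].NC(=O)[CH:8]=[CH2:9]>>CC[N:1]1[CH2:2][C@@H:8](C(N)=O)[CH2:9][O:7]1` and where the computed barrier of this step stands among the steps of its class.

The nitrone `[CH2:2]=[N+:1]([O-:7])CC` carries an ethyl group on N1, which bears a formal positive charge, has a double bond to the methylene carbon C2 and a single bond to O7, and O7 bears a formal negative charge. The alkene `[CH2:9]=[CH:8]C(N)=O` carries a carbamoyl group and one hydrogen on C8, and its other end, C9, is a methylene carbon.

The step drawn here, read from left to right, is a 1,3-dipolar cycloaddition of a nitrone to an alkene.

Two bonds form, each joining an atom of the nitrone to an atom of the alkene: C2-C8 links the methylene carbon of the nitrone to the carbon that bears the carbamoyl group, and O7-C9 links the oxygen to the methylene end of the alkene. C2-N1 drops to a single bond, and C8-C9 drops to a single bond. A ring closes through N1, C2, C8, C9 and O7, and neither N1 nor O7 has a formal charge in the product `CC[N:1]1[CH2:2][C@@H:8](C(N)=O)[CH2:9][O:7]1`. In that product, C8 is drawn with a defined configuration.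

Every barrier is taken from the separated molecules; nothing was optimised in a solvent model: the gas-phase geometries are kept, and the energy in such a model is computed on them as they are; barriers are told in electronic energy, at B3LYP-D3(BJ)/def2-SVP.

From a conductor-like polarizable continuum model of acetonitrile to the SMD (solvation model based on density) continuum model of acetonitrile this step's barrier goes from 6.5 kcal/mol to 5.7 kcal/mol, and the shift is -0.8 kcal/mol.

With 513 steps of this class counted, the shifts centre on a median of -0.6 kcal/mol, with eight of ten inside -1.0 kcal/mol to -0.1 kcal/mol; this step is one of the counted; it lies within that span.

When a further step of the class is taken up, the estimate of the barrier in the SMD model of acetonitrile is the value in the conductor-like model of acetonitrile less 0.6 kcal/mol; the margin on that is 0.5 kcal/mol (so far does the span reach from its median); the margin is on the shift alone, not on how true either model is; more than half of the median shift is margin here (0.5 kcal/mol of 0.6 kcal/mol): the direction carries to a further step, the size much less so.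

For the step at hand, 6.5 kcal/mol less 0.6 kcal/mol gives 5.9 kcal/mol, while the SMD model of acetonitrile gives 5.7 kcal/mol, and that leaves 0.2 kcal/mol, inside the margin; the barrier in the conductor-like model of acetonitrile, left as it is, lies 0.8 kcal/mol from the value computed in the SMD model of acetonitrile.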